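Start with me at the reactant end of the path, where you have two partners and every bond stands as drawn. Write the step out with its labels: `[CH2:3]=[O+:8][O-:7].FC(F)C(C[OH:2])C(F)F>>FC(F)C(C[O:2][CH2:3][O:8][OH:7])C(F)F`. As drawn, from left to right, this step is an addition of the O-H bond of a single water or alcohol molecule across a carbonyl oxide, computed in the gas phase.

Look at the left-hand partner. C3 is a methylene end, joined by a double bond to O8. O8 carries the formal positive charge and is bonded in turn to O7, a terminal oxygen with the formal negative charge. Now take the right-hand partner. O2 carries H2 and is bonded to a methylene carbon, and the carbon next along bears two difluoromethyl groups. The fluorines and the carbon skeleton of the alcohol stay as they are on both sides of the arrow, so you can leave them aside for now.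

Cross the arrow and compare. O2 is now bonded to C3, and the former H2 is bonded to O7, so the new chain runs from O2 through C3 and O8 to O7 and ends in H2. Both formal charges have gone. You can count the changes yourself: C3-O2 forms, O7-H2 forms, O2-H2 breaks. That gives two bonds that form and one that breaks. C3-O8 drops to a single bond. Notice that H2 leaves one oxygen for another, and that O2 keeps its carbon while taking C3 as a second one.

Two conventions hold for everything that comes next. Unless something else is named, an energy here is an electronic energy at B3LYP-D3(BJ)/def2-SVP in the gas phase and a barrier is counted from the complex of the two partners. The charges are IAO charges and the bond orders are of Wiberg's kind, in the IAO basis.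

The path runs in one stage. Now walk forward along it. Where does the transition state lie? 29% of the stretch of the path in which the bonds change lies before the transition state.

Turn to C3, O2, O7 and H2, the atoms that trade partners. 29% of the way along the stretch of the path in which the bonds change, the electronic energy at B3LYP-D3(BJ)/def2-SVP in the gas phase lies 5.2 kcal/mol above the complex of the two partners; C3-O2 measures 2.06 Å (bond order 0.31), O7-H2 measures 1.46 Å (0.28), O2-H2 measures 1.07 Å (0.60).

How high is the transition state? The calculation gives a barrier of 5.2 kcal/mol above the complex of the two partners, in electronic energy at B3LYP-D3(BJ)/def2-SVP in the gas phase. Right beside it stands a barrier of 3.7 kcal/mol above the complex of the two partners, in electronic energy at ωB97M-V/def2-TZVP//B3LYP-D3(BJ)/def2-SVP in the gas phase.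

Do O7-H2 and O2-H2 change together or one after the other? Along the path O7-H2 and O2-H2 change together.

Keep your eye on the same atoms, C3, O2, O7 and H2, as you walk on. 95% of the way along the stretch of the path in which the bonds change, the electronic energy at B3LYP-D3(BJ)/def2-SVP in the gas phase lies 32.0 kcal/mol below the complex of the two partners; C3-O2 measures 1.43 Å (bond order 0.93), O7-H2 measures 0.98 Å (0.80), O2-H2 measures 1.81 Å (0.07).

From the point at 95% of that stretch the energy has 5.0 kcal/mol yet to fall to the minimum at the product end of the path. The computed step has a reaction energy that comes to -37.0 kcal/mol between the minima at the two ends of the path, in electronic energy at B3LYP-D3(BJ)/def2-SVP in the gas phase.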